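The forecaster could see the two drawn molecules, the product, the bonds that change and the endo shape that was asked for. It could see no energy, no length and no bond order. Partner A is `[CH2:8]=[CH:6]/[CH:1]=[CH:3]/F`, which bears C1, C3, C6 and C8, and partner B is `O=C1[CH:4]=[CH:2]C(=O)C(Cl)=C1`, which bears C2 and C4. Partner A is a chain of four carbons with a fluorine on C3 at one end and the methylene C8 at the other. Partner B is a six-membered ring with two carbonyl groups and one chlorine; C2 and C4 are the two ring carbons that carry hydrogen and are joined to each other by a double bond.

What has to happen can be read off the drawing. C8-C2 forms and C3-C4 forms, so a new six-membered ring closes onto partner B. Within the chain, C6-C1 rises to a double bond, while C8-C6 drops to a single bond and C1-C3 drops to a single bond. In the ring of partner B, C2-C4 drops to a single bond.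

What would the two new bonds look like at the saddle point? The forecaster reasoned that the fluorine would push electron density toward C8 and not toward C3. It thought that a fluorine right on the bond-forming carbon should hold back C3-C4. From this it expected C8-C2 to be the shorter partial bond, and it expected C3-C4 to be clearly the longer one.

How high would the barrier be? The forecaster judged the halogenated partner B to be a strong reaction partner, but it thought that partner A was only weakly activated. It argued that the fluorine would add to the cost of making C3-C4. It also expected a penalty for bringing two molecules together.

Where on the way would the saddle point lie? The forecaster pictured bonds that would still be long, and it pictured ring carbons of partner B that would only begin to bend out of their flat arrangement. It therefore expected an early transition state.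

Now the geometry. The optimised saddle point, a ring of six reacting atoms, has C8-C2 at 2.18 Å at the transition state. For this bond, the forecast of 2.12 Å for C8-C2 was 0.06 Å too short, which counts as a hit. The other new contact appears as C3-C4 at 2.28 Å. The forecast of 2.50 Å for C3-C4 was 0.22 Å too long.

The next question is how far the bonds have come. A word on the measures: the bond orders are of Wiberg's kind, in the IAO basis and the charges are IAO charges, at B3LYP-D3(BJ)/def2-SVP. In the calculation, C8-C2 stands at 37% of its change in bond order at the transition state, and C3-C4 stands at 31% of its change in bond order. As a mean, the two forming bonds have made 34% of their change in bond order on average. On the position of the saddle point, the blind forecast that the transition state would be early holds: this is an early transition state.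

The last question is the height. The convention is this: barriers are counted from the separated molecules; unless something else is named they are given in free energy (low modes after Grimme, 1 atm), in the gas phase, at ωB97M-V/def2-TZVP//B3LYP-D3(BJ)/def2-SVP. The climb comes out as a barrier of 29.6 kcal/mol in free energy (low modes after Grimme, 1 atm) above the separated molecules at ωB97M-V/def2-TZVP//B3LYP-D3(BJ)/def2-SVP in the gas phase. Concerning this height, the blind forecast of 22.0 kcal/mol for the barrier in free energy (low modes after Grimme, 1 atm) above the separated molecules at ωB97M-V/def2-TZVP//B3LYP-D3(BJ)/def2-SVP in the gas phase was 7.6 kcal/mol too low.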